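What could the forecaster see, and what could it not? It had the drawing of the step, the bonds that change, the level and the medium, and it had no number from the calculation. The drawing is this: `C[C:1](=[O:4])[CH:7]=[C:9]=[O:8].CCOC[CH:10]=[O:5]>>CCOC[C@H:10]1[O:4][C:1](C)=[CH:7][C:9](=[O:8])[O:5]1`. The step drawn here, read from left to right, is a [4+2] cycloaddition of an alpha-oxoketene with a carbonyl compound to a 1,3-dioxin-4-one. Here partner A is `C[C:1](=[O:4])[CH:7]=[C:9]=[O:8]`, which bears C1, O4, C7, O8 and C9, and partner B is `CCOC[CH:10]=[O:5]`, which bears O5 and C10.

What can anyone read off that drawing? The product has a six-membered ring, with a methyl group on C1 and an ethoxymethyl group on C10. Two bonds form, O4-C10 and C9-O5. C1-C7 rises to a double bond, O4-C1 drops to a single bond, C7-C9 drops to a single bond, and C10-O5 drops to a single bond. That much is bookkeeping. How long the contacts are at the top of the path, how early that top comes and how high it stands cannot be read off.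

The forecaster reasoned that C9 should be strongly electrophilic and that O5 should be a good lone-pair donor. It reasoned that this pair should organise the transition state and that C9-O5 should be the tighter contact there. The forecaster expected O4-C10 to stay longer, joining a hard carbonyl oxygen to an only mildly electrophilic aldehyde carbon. The forecaster reasoned that the acetyl group should ease the barrier by stabilising negative charge developing on the ketene fragment. It argued that both new bonds should remain well beyond their final lengths, so the transition state would lie early on the path.

What has to be established first? The structure in question must be a genuine saddle point, and the transition state is a structure with a single imaginary frequency of 167i cm-1. The motion in that mode is shared between the new contacts: O4-C10 makes up 38% of the stretching of the two forming bonds in the imaginary mode, and C9-O5 makes up 62% of the stretching of the two forming bonds in the imaginary mode.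

How long is each contact? The optimised structure has O4-C10 measuring 2.23 Å at the transition state. The forecast of 2.35 Å for O4-C10 is 0.12 Å longer than the calculated value and counts as a hit. The other new contact appears in the same structure as C9-O5 measuring 2.03 Å. The forecast of 1.90 Å for C9-O5 is 0.13 Å shorter than the calculated value and counts as a hit.

A distance means little without its end point, so what do these bonds measure in the finished ring? The calculation has O4-C10 measuring 1.43 Å at the product end of the path and C9-O5 measuring 1.38 Å.

And how much bonding do the stretched contacts carry? By bond order is meant the Wiberg bond order in the IAO basis, by charge the IAO charge, at B3LYP-D3(BJ)/def2-SVP. The two new contacts show O4-C10 with a bond order of 0.15 at the transition state and C9-O5 with a bond order of 0.24. O4-C10 stands at 16% of its change in bond order, and C9-O5 stands at 24% of its change in bond order. On average the two forming bonds stand at 20% of their change in bond order. Inside partner A the same structure has C1-C7 with a bond order of 1.19, O4-C1 with a bond order of 1.64 and C7-C9 with a bond order of 1.46. The blind forecast that the transition state would be early holds: the transition state is early.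

Energies remain to be examined. What follows is electronic energy at B3LYP-D3(BJ)/def2-TZVP on geometries from B3LYP-D3(BJ)/def2-SVP in the gas phase wherever nothing else is named, with each barrier counted from the complex of the two partners. What does reaching this geometry cost each partner? Partner A needs 13.0 kcal/mol of electronic energy to distort partner A into its transition-state shape at B3LYP-D3(BJ)/def2-SVP in the gas phase. Partner B needs 3.7 kcal/mol of electronic energy to distort partner B into its transition-state shape at B3LYP-D3(BJ)/def2-SVP in the gas phase. Against these costs stands an electronic interaction energy of -19.0 kcal/mol between the two distorted partners at the transition state at B3LYP-D3(BJ)/def2-SVP in the gas phase.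

Where does the path end? The two minima are separated by a -19.3 kcal/mol reaction energy in electronic energy between the minima at the two ends of the path at B3LYP-D3(BJ)/def2-TZVP//B3LYP-D3(BJ)/def2-SVP in the gas phase.

That leaves the height of the barrier, and a sceptic will ask how much it depends on the method. On the geometries optimised at B3LYP-D3(BJ)/def2-SVP, the saddle point's and those of the minima on both sides, the barrier in electronic energy above the complex of the two partners in the gas phase comes to 6.5 kcal/mol at B3LYP-D3(BJ)/def2-SVP, 11.0 kcal/mol at ωB97X-D/6-311+G(d,p), 8.8 kcal/mol at ωB97X-D/def2-SVP, 10.9 kcal/mol at ωB97X-D/def2-TZVP and 8.4 kcal/mol at B3LYP-D3(BJ)/def2-TZVP. The blind forecast of 13.0 kcal/mol for the barrier in electronic energy above the complex of the two partners at B3LYP-D3(BJ)/def2-TZVP//B3LYP-D3(BJ)/def2-SVP in the gas phase lies 4.6 kcal/mol over the calculated value.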